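`O=[C:2]=[CH:6]F.CC(C)[CH:9]=[O:3]>>CC(C)[C@H:9]1[C@@H:6](F)[C:2](=O)[O:3]1`

`CC(C)(C)[CH:6]=[C:2]=O.CC(C)[CH:9]=[O:3]>>CC(C)[C@@H:9]1[C@H:6](C(C)(C)C)[C:2](=O)[O:3]1`

The two reactions shown share their class: either one, taken from left to right as drawn, is a [2+2] cycloaddition of a ketene with a carbonyl compound to a beta-lactone.

One swap separates the two drawings: fluorine on C6 in the fluoro member, a tert-butyl group on C6 in the tert-butyl member. Left-hand side, both members: two separate molecules, the substituted ketene and a carbonyl compound with an isopropyl group on its carbonyl carbon C9. Right-hand side, both members: one molecule, the beta-lactone. Its ring has four members, three carbons and one oxygen. Two bonds are new on the right. C6-C9 joins the substituted ketene carbon to the carbonyl carbon, and C2-O3 joins the central ketene carbon to the carbonyl oxygen. Nothing comes apart completely: every atom pair bonded on the left is still bonded on the right. C6-C2, double on the left, drops to a single bond. C9-O3, double on the left, also drops to a single bond. The changed group sits directly on C6, an atom whose bonds change, on both sides. On the left, C6 is the end carbon of the ketene, carrying the group and one hydrogen. On the right, C6 is a ring carbon bonded to C2 and C9, carrying the group and that hydrogen.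

The four numbers rest on the structures optimised in the gas phase; a difference of 1.0 kcal/mol or less is too close to call; above that, the lower reaction energy is the more negative or less positive one; one definition serves both members: right-hand side less left-hand side, taken between the separate, relaxed molecules of the two sides; what is compared throughout is the electronic reaction energy at B3LYP-D3(BJ)/def2-SVP.

In the gas phase, -45.3 kcal/mol is computed as the reaction energy of the fluoro member, -29.4 kcal/mol as that of the tert-butyl member, so that the fluoro member lies 15.9 kcal/mol lower.

For the reaction energy in a conductor-like polarizable continuum model of toluene the calculation returns -45.3 kcal/mol for the fluoro member and -29.4 kcal/mol for the tert-butyl member; the two differ by 15.9 kcal/mol, with the fluoro member the lower.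

The tert-butyl member's reaction energy less the fluoro member's equals the energy of an exchange on paper, in which the tert-butyl member's reaction runs forwards and the fluoro member's backwards.

The shifts from the gas phase to the conductor-like model of toluene are 0.0 kcal/mol (the fluoro member) and 0.0 kcal/mol (the tert-butyl member): the difference stays at +15.9 kcal/mol, the same to the tenth.

For 461 pairs from 357 reactions of the class, this change of medium shifts a reaction energy by 0.2 kcal/mol and the difference within a pair by 0.2 kcal/mol, median sizes; in eight pairs out of ten the difference changes by at most 0.4 kcal/mol; a lower member is named in the gas phase in 393 pairs; in the conductor-like model of toluene that member stays lower in 387, gives way in none, and the call is too close in 6; this pair was itself counted.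

For a pair of the class that was not counted, take the difference in the conductor-like model of toluene to be its value in the gas phase: within 0.4 kcal/mol of that value eight times out of ten; in 387 of the 393 ranked pairs the lower member stays the same; single reaction energies are shifted no more than differences in this class: 0.2 kcal/mol against 0.2 kcal/mol in the median; agreement between the two settings is counted; the accuracy of the continuum model is a separate matter.

The rule holds exactly here: the difference is the same to the tenth at both settings; the ranking is the same both times: the fluoro member lies lower in the gas phase and in the conductor-like model of toluene.

How often such an estimate holds was counted on some computed cases of the class; for further cases it may hold less often.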